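The question is which bonds change between which atoms in this step, and what its computed barrier says for a further step of its class. In the reaction `FC(F)(F)c1ccc([N:6]=[N+:8]=[N-:3])cc1.CS(=O)(=O)[C:5]#[N:7]>>CS(=O)(=O)[c:5]1[n:6](-c2ccc(C(F)(F)F)cc2)[n:8][n:3][n:7]1`, N6 of the azide carries a phenyl ring with a trifluoromethyl group para to it, and C5 of the cyano group carries the sulfur of a methylsulfonyl group. As drawn, from left to right, this step is a 1,3-dipolar cycloaddition of an organic azide to a cyano group.

The azide is a chain of three nitrogens, N6, N8 and N3, with a formal positive charge on the central N8 and a formal negative charge on the terminal N3. In its partner, methanesulfonyl cyanide, C5 is triple-bonded to the terminal N7, and the sulfur bears a methyl group and two oxygens. Two bonds form: N6-C5 joins the aryl-bearing end of the azide to the cyano carbon, and N3-N7 joins the terminal azide nitrogen to the cyano nitrogen. C5-N7, a triple bond in the cyano group, is drawn as a ring bond in the product, and N6-N8 and N8-N3, drawn double in the azide, are ring bonds there too. The drawn product bears no formal charge. It is a tetrazole, a five-membered ring of one carbon and four nitrogens in the sequence C5, N6, N8, N3, N7, and its two substituted ring atoms, C5 and N6, are neighbours.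

As its zero a barrier has the separated molecules; the geometries are those optimised in the gas phase, and a solvent model enters by single-point energies on them; all barriers rest on electronic energies from B3LYP-D3(BJ)/def2-SVP. From a conductor-like polarizable continuum model of acetonitrile to the SMD (solvation model based on density) continuum model of acetonitrile this step's barrier goes from 12.2 kcal/mol to 10.3 kcal/mol, and the shift is -1.9 kcal/mol. Looking at all 31 counted steps of this class, the median shift of the barrier is -1.6 kcal/mol; eight of ten lie between -1.9 kcal/mol and -1.2 kcal/mol; this step belongs to those counted and lies at the lower edge of that span. As for a further step of this class, the barrier in the conductor-like model of acetonitrile less 1.6 kcal/mol serves as the estimate of the one in the SMD model of acetonitrile, in most cases within 0.4 kcal/mol, the span's greatest distance from the median; what the margin covers is the shift's spread among the counted steps, not a model's error. This step's barrier by the rule is 12.2 kcal/mol less 1.6 kcal/mol, which is 10.6 kcal/mol, beside 10.3 kcal/mol computed in the SMD model of acetonitrile, and that leaves 0.3 kcal/mol, inside the margin; the barrier in the conductor-like model of acetonitrile, left as it is, lies 1.9 kcal/mol from the value computed in the SMD model of acetonitrile.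

How often such an estimate holds was counted on some computed cases of the class; for further cases it may hold less often.

On the same geometries the more reliable ωB97M-V/def2-TZVP puts this step's gas-phase barrier 8.0 kcal/mol higher than B3LYP-D3(BJ)/def2-SVP does.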